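Which groups sit on or next to the reacting atoms of `Br[C:9]#[N+:2][O-:6].FC(F)(F)Oc1ccc([C:4]#[N:8])cc1>>FC(F)(F)Oc1ccc(-[c:4]2[o:6][n:2][c:9](Br)[n:8]2)cc1`? Of the five reacting atoms, two bear a substituent: bromine stands on C9 and a benzene ring stands on C4. That benzene ring carries a trifluoromethoxy group on the carbon para to the one that holds C4. O6, N2 and N8 bear no substituent.

The step drawn here, read from left to right, is a 1,3-dipolar cycloaddition of a nitrile oxide to a nitrile.

What does each molecule bring to the step? The nitrile oxide `Br[C:9]#[N+:2][O-:6]` is a linear-drawn chain of O6, N2 and C9. O6 has a formal negative charge, N2 has a formal positive charge, and a triple bond joins N2 to C9. The nitrile `FC(F)(F)Oc1ccc([C:4]#[N:8])cc1` brings its cyano group, in which a triple bond joins C4 to N8, and N8 is the open end of that group.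

Which atoms of the one molecule meet which atoms of the other? The two ends of the nitrile oxide meet the two ends of the cyano group. C9-N8 forms between the carbon of the nitrile oxide and the nitrogen of the cyano group. O6-C4 forms between the oxygen of the nitrile oxide and the carbon of the cyano group.

What is new in the product `FC(F)(F)Oc1ccc(-[c:4]2[o:6][n:2][c:9](Br)[n:8]2)cc1`? It holds a five-membered ring of C4, O6, N2, C9 and N8, and it has no formal charges. In its Kekulé form, C9-N2 drops to a double bond and N8-C4 drops to a double bond. C9 now bears bromine as a ring carbon, and C4 bears the benzene ring as a ring carbon.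

The geometries come from B3LYP-D3(BJ)/def2-SVP; the barriers, electronic energies in the gas phase, count from the separated molecules. The barrier of this step: 13.4 kcal/mol at B3LYP/def2-SVP; 8.5 kcal/mol at B3LYP-D3(BJ)/def2-SVP; the move, -4.9 kcal/mol. Among the 63 steps of its class computed alike the median move is -4.9 kcal/mol; between -5.7 kcal/mol and -4.2 kcal/mol lie eight of ten: this step lies inside that span. Add the class's median to a barrier at B3LYP/def2-SVP: in eight of ten or more of these steps the sum lay within 0.8 kcal/mol of the barrier at B3LYP-D3(BJ)/def2-SVP; on a next step of the class allow for as much. For this step the sum is 8.5 kcal/mol and the barrier at B3LYP-D3(BJ)/def2-SVP 8.5 kcal/mol: 0.0 kcal/mol apart, within the allowance; with nothing added the two barriers lie 4.9 kcal/mol apart; this step is one of the 63 steps counted.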